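The forecaster saw the structures, the bonds that change, the level and the medium, and it saw no number of the calculation: no energy, no length, no charge. The drawing it had was this: `Brc1ccc([CH2:3][OH:8])cc1.[CH2:9]=[O:4]>>Brc1ccc([CH:3]=[O:8])cc1.[OH:4][CH3:9]`.

The step drawn here, read from left to right, is an uncatalysed transfer of two hydrogens from an alcohol to a carbonyl group.

Partner A is `[OH:8][CH2:3]c1ccc(Br)cc1`, which bears C3, H3, H8 and O8, and partner B is `[CH2:9]=[O:4]`, which bears O4 and C9. Reading the labels, C3 carries H3 and O8, and O8 carries H8. A benzene ring with a bromine para to the side chain sits on C3, and that ring is drawn alike on both sides. C9 and O4 are joined by a double bond. H3 has to leave C3 and land on C9, and H8 has to leave O8 and land on O4. So H3-C9 and H8-O4 form, while H3-C3 and O8-H8 break. C3-O8 gains double-bond character, and C9-O4 drops to a single bond.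

The forecaster reasoned that all of the reorganisation would have to happen in one geometric event without any acid, base or metal to assist. It pictured a closed cycle of moving atoms with one hydrogen rich in electrons and the other poor. The forecaster argued that the ring on C3 would support the forming carbonyl and would lower the barrier against a simple aliphatic alcohol. It thought the bromine would take a little of that help back. It judged that C9 would accept the hydride readily and that O4 would be a reasonable proton acceptor. The forecaster inferred a single figure for the barrier from these points. The forecaster assumed that the overall energy change would be small. It reasoned that both hydrogens would need to be roughly half transferred for the cyclic electron flow to work. The forecaster concluded that the transition state would be central. It expected O8-H8 to be stretched but still short, and it expected H8-O4 to be the longer of the two.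

Now to the calculation. The path runs in one stage, and the saddle point on it has a single imaginary frequency of 1439i cm-1.

Take the oxygen side of the step. The finished bond there has an H8-O4 distance of 0.97 Å at the product end of the path, and the saddle point has an H8-O4 distance of 1.25 Å at the transition state. The forecast of 1.28 Å for H8-O4 is 0.03 Å longer than the calculated value and counts as a hit. The bond that H8 leaves opens with an O8-H8 distance of 0.97 Å at the reactant end of the path, and the saddle point has an O8-H8 distance of 1.14 Å at the transition state. The forecast of 1.15 Å for O8-H8 is 0.01 Å longer than the calculated value and counts as a hit. On the carbon side the saddle point shows an H3-C3 distance of 1.36 Å and an H3-C9 distance of 1.34 Å.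

For the next question, the charges are IAO charges and the bond orders are of Wiberg's kind, in the IAO basis, at B3LYP-D3(BJ)/def2-SVP. How far have the bonds come? For the two bonds being given up, the bond order of H3-C3 at the transition state, 0.46, and that of O8-H8, 0.49, are about the same. For the two new bonds, the bond order of H8-O4 at the transition state, 0.38, is smaller than that of H3-C9, 0.47. The two carbon-oxygen bonds stand at a bond order of 1.27 for C3-O8 at the transition state and a bond order of 1.36 for C9-O4. H3-C3 and H3-C9 are about equally far along at the transition state, and H8-O4 and O8-H8 are about equally far along at the transition state. On average the four forming and breaking bonds stand at 47% of their change in bond order at the transition state. The blind forecast that the transition state would be central holds: this is a central transition state.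

Charge crosses between the molecules as well: partner A has given up 0.23 e of charge at the transition state, and partner B has taken up 0.23 e of charge at the transition state. C9 carries a charge of 0.16 e on C9 at the reactant end of the path and a charge of 0.01 e on C9 at the transition state. C3 carries a charge of -0.03 e on C3 at the reactant end of the path and a charge of 0.13 e on C3 at the transition state.

That leaves the energies. The level is ωB97M-V/def2-TZVP//B3LYP-D3(BJ)/def2-SVP in the gas phase and the energies are given in electronic energy, unless something else is named; a barrier is counted from the separated molecules. Among the frontier orbitals, the gap from the HOMO of partner A to the LUMO of partner B at B3LYP-D3(BJ)/def2-SVP, 5.4 eV, is smaller than the gap from the HOMO of partner B to the LUMO of partner A at B3LYP-D3(BJ)/def2-SVP, 6.7 eV. Where does the whole step end? The step carries a reaction energy of -7.7 kcal/mol in electronic energy between the separate, relaxed molecules of the two sides at ωB97M-V/def2-TZVP//B3LYP-D3(BJ)/def2-SVP in the gas phase. At this level the step runs further downhill than the small energy change that the forecaster assumed.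

What does it cost to bring the two molecules into this shape? The electronic distortion energy of partner A at B3LYP-D3(BJ)/def2-SVP in the gas phase, 40.4 kcal/mol, is larger than that of partner B, 12.6 kcal/mol. What do the two partners get back? Against that cost stands an electronic interaction energy of -37.9 kcal/mol between the two distorted partners at the transition state at B3LYP-D3(BJ)/def2-SVP in the gas phase. The 40.4 kcal/mol of electronic energy to distort partner A, the 12.6 kcal/mol of electronic energy to distort partner B and the electronic interaction energy of -37.9 kcal/mol between them add up to the barrier of 15.1 kcal/mol in electronic energy above the separated molecules at B3LYP-D3(BJ)/def2-SVP in the gas phase.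

How high is the climb, then? It comes out as a barrier in electronic energy above the separated molecules at ωB97M-V/def2-TZVP//B3LYP-D3(BJ)/def2-SVP in the gas phase that comes to 24.4 kcal/mol. The blind forecast of 32.0 kcal/mol for the barrier in electronic energy above the separated molecules at ωB97M-V/def2-TZVP//B3LYP-D3(BJ)/def2-SVP in the gas phase lies 7.6 kcal/mol over the calculated value.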